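`CC[C:9](C[CH2:4][OH:5])=[O:7]`

Look at the bonds before anything else. C9-H4 forms and O7-H5 forms, while C4-H4 breaks and O5-H5 breaks. You start from `CC[C:9](C[CH2:4][OH:5])=[O:7]`, a chain with a ketone carbon C9 at one place and an alcohol carbon C4 two carbons along. You end at `CC[CH:9](C[CH:4]=[O:5])[OH:7]`. What has happened to the two oxygen functions? They have traded roles. C4-O5 rises to a double bond. C9-O7 drops to a single bond. Two hydrogens cross from one end of the reacting fragment to the other, H4 from carbon to carbon and H5 from oxygen to oxygen, and nothing leaves the molecule.

How are the reacting atoms arranged while this happens? At the saddle point they form a ring of six atoms, and you can trace it yourself: C9, H4, C4, O5, H5, O7 and round to C9 again.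

Now you need an energy, and an energy needs a convention. Here it is: the level is B3LYP-D3(BJ)/def2-SVP in the gas phase and the energies are given in electronic energy, unless something else is named; a barrier is counted from the minimum at the reactant end of the path.

The saddle point and the minima on both sides were optimised at that level, and every other level is a single point on those structures. That leaves you with questions to write down. How high is the barrier at the level that found the structures? What does the same functional give with the dispersion term left out? What does the remaining level give?

Take the barriers in that order. For the hydrogen exchange the calculation finds a 56.4 kcal/mol barrier in electronic energy above the minimum at the reactant end of the path at B3LYP-D3(BJ)/def2-SVP in the gas phase. Leave out the dispersion term and you have a 56.7 kcal/mol barrier in electronic energy above the minimum at the reactant end of the path at B3LYP/def2-SVP//B3LYP-D3(BJ)/def2-SVP in the gas phase. The single point with the other functional and basis set yields a 59.0 kcal/mol barrier in electronic energy above the minimum at the reactant end of the path at M06-2X/def2-TZVP//B3LYP-D3(BJ)/def2-SVP in the gas phase.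

What about the two ends of the path, ketone alcohol against aldehyde alcohol? Computed at the home level, the step has a reaction energy in electronic energy between the minima at the two ends of the path at B3LYP-D3(BJ)/def2-SVP in the gas phase that comes to 3.4 kcal/mol. With the dispersion term gone it has a reaction energy in electronic energy between the minima at the two ends of the path at B3LYP/def2-SVP//B3LYP-D3(BJ)/def2-SVP in the gas phase that comes to 3.7 kcal/mol. The third level gives a reaction energy in electronic energy between the minima at the two ends of the path at M06-2X/def2-TZVP//B3LYP-D3(BJ)/def2-SVP in the gas phase that comes to 3.8 kcal/mol.

Only now come the shifts against the home level. On the dispersion term, at B3LYP-D3(BJ)/def2-SVP, in electronic energy, the D3(BJ) dispersion term moves the barrier, counted from the minimum at the reactant end of the path, by 0.3 kcal/mol, which counts as about the same. And for the other level, going from B3LYP-D3(BJ)/def2-SVP to M06-2X/def2-TZVP//B3LYP-D3(BJ)/def2-SVP, in electronic energy in the gas phase, raises the barrier, counted from the minimum at the reactant end of the path, by 2.6 kcal/mol.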